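In the reaction `CO[C:2]([C:7](C)=[CH2:9])=[CH2:5].FC[CH:6]=[O:3]>>CO[C:2]1=[C:7](C)[CH2:9][C@@H:6](CF)[O:3][CH2:5]1` a methoxy group sits on C2, and in `COC(=O)[C:2]([C:7](C)=[CH2:9])=[CH2:5].FC[CH:6]=[O:3]>>COC(=O)[C:2]1=[C:7](C)[CH2:9][C@H:6](CF)[O:3][CH2:5]1` a methoxycarbonyl group sits on that same atom. Everything else is shared: a methyl group on C7 of the diene and a fluoromethyl group on C6, the carbon of the aldehyde `[O:3]=[CH:6]CF`. C2 is bonded to the methylene end C5, and C7 is bonded to the methylene end C9. Two bonds form, C5-O3 and C9-C6. C7-C2 rises to a double bond, while C9-C7, C2-C5 and C6-O3 each drop to a single bond. The varied group thus stands next to C5, an atom that gains a bond, and it stands on an atom that gains none to the aldehyde.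

The forecaster reasoned that electron density would flow from the diene into the carbonyl, and that the donor strength of the diene would govern the barrier. It argued that the methoxy group would donate into the four-carbon unit, and that the methoxycarbonyl group would withdraw from it. The forecaster judged that the orientation as drawn would suit the methoxycarbonyl member and would erode part of the methoxy advantage. The forecaster concluded that the methoxy member would still have the lower barrier, and that the gap would be trimmed but would survive the mismatch.

Unless something else is named, an energy here is an electronic energy at ωB97M-V/def2-TZVP on geometries from B3LYP-D3(BJ)/def2-SVP in the gas phase and a barrier is counted from the separated molecules. The blind forecast that the methoxy member would have the lower barrier does not hold: the barrier in electronic energy above the separated molecules at ωB97M-V/def2-TZVP//B3LYP-D3(BJ)/def2-SVP in the gas phase for the methoxy member, 24.2 kcal/mol, is higher than that for the methoxycarbonyl member, 16.7 kcal/mol. On the size of the gap, the blind forecast of 3.0 kcal/mol for the gap by which the methoxy member would lie below the other, both barriers taken in electronic energy above the separated molecules at ωB97M-V/def2-TZVP//B3LYP-D3(BJ)/def2-SVP in the gas phase, came out 10.5 kcal/mol too large. In the calculation, the barrier in electronic energy above the separated molecules at ωB97M-V/def2-TZVP//B3LYP-D3(BJ)/def2-SVP in the gas phase of the methoxycarbonyl member lies 7.5 kcal/mol below that of the methoxy member. A second comparison of the two barriers stands beside it: the barrier in electronic energy above the separated molecules at B3LYP-D3(BJ)/def2-SVP in the gas phase for the methoxy member, 17.0 kcal/mol, is higher than that for the methoxycarbonyl member, 10.1 kcal/mol.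

The transition states come next. For each member the reacting atoms form a ring of six atoms, and the arrangement is endo. For what follows, the charges are IAO charges and the bond orders are of Wiberg's kind, in the IAO basis, at B3LYP-D3(BJ)/def2-SVP.

The changed group stands on C2, and C5 is bonded to C2. The bond to ask about next is C5-O3, with C9 at the other end of the diene as a further point of comparison. The two members are about the same in the share of its change in bond order that C5-O3 has made and the charge on C9, all at the transition state. The atoms of the new carbon-oxygen bond can then be looked at one by one. The charge on C5 at the transition state of the methoxycarbonyl member, -0.11 e, is more positive than that at the transition state of the methoxy member, -0.22 e, and the charge on O3 at the transition state of the methoxycarbonyl member, -0.44 e, is more positive than that at the transition state of the methoxy member, -0.48 e. On the aldehyde carbon, the optimised structures carry 0.15 e on C6 at the transition state of the methoxy member and 0.17 e on C6 at the transition state of the methoxycarbonyl member.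

The step ends in the rings `CO[C:2]1=[C:7](C)[CH2:9][C@@H:6](CF)[O:3][CH2:5]1` and `COC(=O)[C:2]1=[C:7](C)[CH2:9][C@H:6](CF)[O:3][CH2:5]1`, each with six ring atoms and with C2-C7 as its ring double bond. Between the two sides of the step, the reaction energy in electronic energy between the separate, relaxed molecules of the two sides at ωB97M-V/def2-TZVP//B3LYP-D3(BJ)/def2-SVP in the gas phase for the methoxy member, -25.6 kcal/mol, is higher than that for the methoxycarbonyl member, -34.5 kcal/mol.

That leaves C9-C6, the new carbon-carbon bond, which closes at the end of the diene beside the methyl-bearing C7. For this bond the calculation finds that the share of its change in bond order that C9-C6 has made at the transition state of the methoxycarbonyl member, 42%, is smaller than that at the transition state of the methoxy member, 54%. Within one member the two new bonds can also be set side by side: C9-C6 is further along than C5-O3 at the transition state of the methoxy member. Does that share go along with the barrier in this pair?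

In this pair the lower barrier in electronic energy above the separated molecules at ωB97M-V/def2-TZVP//B3LYP-D3(BJ)/def2-SVP in the gas phase goes with the smaller share of its change in bond order that C9-C6 has made at the transition state.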